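Put the two reactions on the board before a word is said about them. Here is the first, `CC(C)(N)[C:3]12O[CH:6]1[C:14](C)=[N:11]2>>CC(C)(N)[c:3]1o[cH:6][c:14](C)[n:11]1`, and here is the second, `[H]/[N:1]=[CH:13]\C[N:7](N)[NH:10][OH:4]>>N[N:7]1C[C@@H:13]([NH2:1])[N@H+:10]1[O-:4]`. They share no molecule, and you will read each one off its own drawing.

Take the first reaction. What goes in? One molecule, `CC(C)(N)[C:3]12O[CH:6]1[C:14](C)=[N:11]2`, built of two small rings that share an edge. One ring has three members, two carbons and an oxygen: an epoxide. The other ring has four members, three carbons and a nitrogen. The shared edge is C3-C6, and it is the bond that breaks. Look at what each labelled atom carries. C3 is joined to the ring oxygen, to N11 and, outside the rings, to a carbon that bears two methyl groups and an amino group. C6 carries one hydrogen and is joined to the ring oxygen and to C14. C14 bears a methyl group and is drawn with a double bond to N11. No bond forms here. With the shared edge gone, the two small rings merge into one ring of five members. Going round it you meet C3, the oxygen, C6, C14 and N11. The product, `CC(C)(N)[c:3]1o[cH:6][c:14](C)[n:11]1`, is an oxazole. The side chain, the methyl group and every hydrogen stand on the same atoms at the end and at the start. Count the bonds to hydrogen in the reactant while you are there: nine in the three methyl groups, two in the amino group and one on C6, twelve altogether.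

All barriers here stand at ωB97M-V/def2-TZVP on geometries from B3LYP-D3(BJ)/def2-SVP in the gas phase; each barrier is counted from the minimum at the reactant end of the path. Temperature 298.15 K; zero-point and thermal terms from a frequency calculation at B3LYP-D3(BJ)/def2-SVP. The barrier of the first reaction, kind by kind, in kcal/mol: 26.6 (electronic energy), 24.7 (with zero-point energy), 24.8 (enthalpy), 24.5 (free energy, harmonic, 1 atm), 24.7 (free energy, low modes after Grimme, 1 M).

Now the second reaction. Again one molecule goes in, `[H]/[N:1]=[CH:13]\C[N:7](N)[NH:10][OH:4]`, and here it is an open chain. At one end stands an imine: N1 carries a hydrogen of its own and is doubly bonded to C13, which bears one hydrogen. A methylene group links C13 to N7. N7 carries an amino group and is bonded to N10. N10 bears one hydrogen and the oxygen O4, and O4 bears H4, which gives a hydroxyl group at the other end of the chain. Two bonds form and one breaks. N10-C13 forms and ties the chain into a ring. N1-H4 forms, and O4-H4 breaks, so H4 leaves the oxygen and ends on the imine nitrogen. C13-N1 drops to a single bond. The product is `N[N:7]1C[C@@H:13]([NH2:1])[N@H+:10]1[O-:4]`. It holds a ring of four members, two carbons and two nitrogens. New at the end are an amino group on C13, a positive formal charge on N10 and a negative one on O4. Five of the six named atoms form a ring at the saddle point, and a bond that changes only in its computed order, N7-N10, lies outside it. Count the bonds to hydrogen in the reactant here too: one on N1, one on C13, two in the methylene group, two in the amino group, one on N10 and one on O4, eight altogether.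

For the second reaction, in kcal/mol: 29.2 in electronic energy, 27.4 with zero-point energy, 26.4 as an enthalpy, 28.9 as a free energy (harmonic, 1 atm), 28.6 as a free energy (low modes after Grimme, 1 M). A move of the standard state from 1 atm to 1 M changes neither free-energy barrier: one species goes in and one saddle point comes out in each reaction. What is left of the last step once the standard state is set aside, about +0.2 in the first reaction and about -0.2 kcal/mol in the second, is the low modes' treatment after Grimme.

Set the two drawings next to each other. Both reactants hold nitrogen and oxygen, both bear an amino group, and both are drawn with a carbon-nitrogen double bond. Both reactions change the rings of a molecule. There the likeness ends. One reaction starts from two fused rings and opens their common edge, the other starts from a chain and closes a ring. One forms no bond at all, the other forms two. One is drawn free of formal charges on both sides, the other ends with a pair of them on neighbouring atoms. Read off the drawings, one or more of the bonds that form or break in the second reaction end at a hydrogen atom, in the first reaction none does; both start from one molecule and end as one.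

With every hydrogen left on its own atom, the first reaction's zero-point step, -1.9 kcal/mol, lies between the first and the last tenth of the 5,257 reactions from one molecule with no hydrogen among the atoms whose bonds form or break: median -1.9, first and last tenth -3.3 and -0.8 kcal/mol. Where H4 crosses from O4 to N1, the second reaction's zero-point step, -1.8 kcal/mol, lies above the last tenth of the 250 reactions from one molecule, where a hydrogen goes from oxygen to nitrogen: median -3.2, first and last tenth -4.1 and -2.3 kcal/mol. Now put the opening of the epoxide edge beside the closing of the chain: adding zero-point energy moves the first reaction's barrier by -1.9 and the second's by -1.8 kcal/mol: about the same step in both. Recall the bonds to hydrogen that you counted off the two reactants: the first reaction has twelve modes above 2,500 cm-1 in the reactant and twelve at the saddle point; the second has eight and seven; in both the first count equals the number of bonds to hydrogen atoms. In the second reaction O4-H4 breaks and N1-H4 forms, and in the calculation the modes above 2,500 cm-1 move the first reaction's barrier by +0.2 and the second's by -5.3 kcal/mol: the second reaction's part is the lower by 5.5 kcal/mol; all other modes together move the first's by -2.1 and the second's by +3.5 kcal/mol. Set beside other pairs with a hydrogen on the move in one reaction alone, this pair's two zero-point steps are about the same; in 79 of 100 pairs of this kind the zero-point step is the lower where a hydrogen is among the atoms whose bonds form or break. Finally, for the fused rings that open and the chain that closes, in electronic energy the second reaction's barrier is the higher by 2.6 kcal/mol, in free energy (low modes after Grimme, 1 M) by 3.9 kcal/mol: the gap has grown by 1.3 kcal/mol.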